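A dimethoxyboryl group on one ring carbon and a dioxolanyl group on the ring carbon next to it are the first things to read off the drawing of this step: `CO[B:4](OC)[C@H:9]1[CH:1]=[CH:5][CH:7]=[C:2]1C1OCCO1>>CO[B:4](OC)[C@@H:1]1[CH:9]=[C:2](C2OCCO2)[CH:7]=[CH:5]1`. As drawn, from left to right, this step is a [1,5]-sigmatropic shift of a boryl group around a cyclopentadiene ring. The reactant has a five-membered carbocycle with a single saturated member, C9, which bears one hydrogen and the boron atom B4. Besides C9, B4 carries two methoxy groups. Within the ring, C9 has two neighbours, C1 and C2. C1 bears one hydrogen. C2 bears no hydrogen; its substituent is a dioxolane ring, a second five-membered ring, attached through the carbon that lies between its two oxygen atoms. The dioxolanyl group therefore stands on a ring neighbour of the boron-bearing carbon, and C1, the other ring neighbour, carries hydrogen alone. The drawn diene has one double bond between C1 and C5 and another between C7 and C2, with C5 and C7 joined by a single bond. In the step, B4-C9 breaks and B4-C1 forms. C1-C5 drops to a single bond, as does C7-C2, while C9-C2 and C5-C7 each rise to a double bond. In the product, C1 is the saturated ring member, bearing boron and hydrogen, and C9 bears hydrogen alone. Counted from the reactant at its lowest located minimum: electronic energies, gas phase, geometries from B3LYP-D3(BJ)/def2-SVP throughout. At B3LYP/def2-SVP this step's barrier is 17.9 kcal/mol, at B3LYP-D3(BJ)/def2-SVP 18.6 kcal/mol: a move by +0.7 kcal/mol. Among the 92 steps of its class computed alike the median move is +0.1 kcal/mol; between -0.9 kcal/mol and +0.8 kcal/mol lie eight of ten: this step lies inside that span. The class's median move is small, +0.1 kcal/mol, so it is the allowance that counts; for a next step computed alike, put the B3LYP-D3(BJ)/def2-SVP barrier at the B3LYP/def2-SVP barrier plus the class's median, allowance 1.0 kcal/mol: eight of ten or more of the counted steps lay inside. If nothing is added, this step's barrier at B3LYP/def2-SVP is 0.7 kcal/mol off the one at B3LYP-D3(BJ)/def2-SVP; counting the median in, the sum is 18.0 kcal/mol, the distance 0.6 kcal/mol: within the allowance. This step is one of the 92 steps counted.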